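The bonds at issue in `CC(=O)OC[C:6]1=[N:4][C@H:2](C)[CH2:3]1>>CC(=O)OC[C:6](/[N:4]=[CH:2]/C)=[CH2:3]` are four: C3-C2, C3-C6, N4-C2 and C6-N4. The drawn reactant holds a four-membered ring of three carbons and one nitrogen, with a methyl group on one ring carbon and a side chain carrying the ester group on another. C3-C2 breaks. C3-C6 rises to a double bond. N4-C2 rises to a double bond. C6-N4 drops to a single bond. The ester side chain carries no bond that changes. The product is an open chain with one carbon-carbon and one carbon-nitrogen double bond in its backbone. The step drawn here, read from left to right, is a four-electron ring opening of a 1-azetine.

Several questions stand open. How high is the saddle point that separates the two ends? From which point on the path is that height counted? How far does the figure move when the same geometries are taken to other levels of theory? And where does the step end, relative to where it began?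

What follows is electronic energy at ωB97M-V/def2-TZVP on geometries from B3LYP-D3(BJ)/def2-SVP in the gas phase wherever nothing else is named, with each barrier counted from the reactant at its lowest located minimum. Taken on those terms, the saddle point lies at a 34.4 kcal/mol barrier in electronic energy above the reactant at its lowest located minimum at ωB97M-V/def2-TZVP//B3LYP-D3(BJ)/def2-SVP in the gas phase. The path also has a minimum at its reactant end, which is a starting point of its own. Counted from there, the calculation arrives at a 34.4 kcal/mol barrier in electronic energy above the minimum at the reactant end of the path at ωB97M-V/def2-TZVP//B3LYP-D3(BJ)/def2-SVP in the gas phase.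

The second matter is the level of theory, with the geometries left untouched. With the saddle point and the minima on both sides kept as optimised at B3LYP-D3(BJ)/def2-SVP, the barrier in electronic energy above the reactant at its lowest located minimum in the gas phase comes to 31.6 kcal/mol at B3LYP-D3(BJ)/def2-SVP, 34.1 kcal/mol at M06-2X/def2-TZVP, 33.1 kcal/mol at PBE0-D3(BJ)/def2-TZVP and 34.4 kcal/mol at ωB97M-V/def2-TZVP. Two of those figures can also be stated as shifts against the level that supplied the geometries. Set against B3LYP-D3(BJ)/def2-SVP, M06-2X/def2-TZVP//B3LYP-D3(BJ)/def2-SVP raises the barrier, counted from the reactant at its lowest located minimum, by 2.5 kcal/mol, both in electronic energy in the gas phase. Set against B3LYP-D3(BJ)/def2-SVP, PBE0-D3(BJ)/def2-TZVP//B3LYP-D3(BJ)/def2-SVP raises the barrier, counted from the reactant at its lowest located minimum, by 1.5 kcal/mol, both in electronic energy in the gas phase.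

Now the end of the step. The step shows a reaction energy of -5.7 kcal/mol in electronic energy between the minima at the two ends of the path at B3LYP-D3(BJ)/def2-SVP in the gas phase. It also shows a reaction energy of -1.7 kcal/mol in electronic energy between the minima at the two ends of the path at ωB97M-V/def2-TZVP//B3LYP-D3(BJ)/def2-SVP in the gas phase.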